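Question: in `C/[N:9]=[C:8](\N)[CH2:3][N:2]=O>>C[N:9]([N:2]=O)[C:8](N)=[CH2:3]`, which has come furthest in bond order at the transition state, the bond between the methylene carbon and the nitroso nitrogen or the new bond between that nitrogen and the methyl-bearing imine nitrogen?

Answer: The reactant `C/[N:9]=[C:8](\N)[CH2:3][N:2]=O` is an amidine with a methyl group on its imine nitrogen, an amino group on its central carbon and a nitrosomethyl group beside it. In the product `C[N:9]([N:2]=O)[C:8](N)=[CH2:3]` the nitroso group sits on the methylated nitrogen. N2-N9 forms and C3-N2 breaks, and the reacting atoms close a ring of four at the transition state.

Bond by bond, the Wiberg order (IAO basis, at B3LYP-D3(BJ)/def2-SVP) at the reactant end of the path, then at the transition state, then at the product end: N2-N9 0.02, 0.50, 1.25; C3-N2 0.99, 0.41, 0.03; C3-C8 0.97, 1.29, 1.77; C8-N9 1.75, 1.37, 1.02. C3-N2 ties the methylene carbon to the nitroso nitrogen, N2-N9 ties that nitrogen to the imine nitrogen, and at the transition state C3-N2, which breaks, has gone through 61% of its change in bond order, the most among the bonds that form or break, and N2-N9, which forms, through 39%, the least. A synchronicity of 1 would mean that the bonds that form or break (N2-N9 and C3-N2) have all gone through the same share of their change in bond order at the transition state; it is 0.78, and the bonds that only change their order are not counted in it.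

Again reactant end, transition state, product end of the path: the labelled atoms' IAO charges, at B3LYP-D3(BJ)/def2-SVP, in e: N2 0.07, 0.15, 0.12; C3 -0.19, -0.40, -0.39; C8 0.25, 0.27, 0.20; N9 -0.36, -0.29, -0.04. C3 is the methylene carbon, placed between the nitroso group and the amidine carbon C8 in the reactant and drawn as the terminal alkene carbon in the product; on the way to the transition state C3 has become more negative by 0.21 e: the largest such shift among the labelled atoms. Of the whole shift in charge on the labelled atoms about half lies before the transition state. Added up over the changing bonds that end at one atom, the Wiberg orders at the reactant end of the path, at the transition state and at the product end come to: C3 (C3-N2 and C3-C8): 1.96, 1.70, 1.80, lowest at the transition state.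

For the migration of the nitroso group from carbon to nitrogen the calculation finds a 38.2 kcal/mol barrier in electronic energy above the minimum at the reactant end of the path at ωB97M-V/def2-TZVP//B3LYP-D3(BJ)/def2-SVP in the gas phase.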